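`C[C:1]([CH:7]=[CH2:6])=[CH2:8].C[N:3]=[O:4]>>C[C:1]1=[CH:7][CH2:6][N:3](C)[O:4][CH2:8]1`

`Br[C:1]([CH:7]=[CH2:6])=[CH2:8].C[N:3]=[O:4]>>C[N:3]1[CH2:6][CH:7]=[C:1](Br)[CH2:8][O:4]1`

Each of the two reactions drawn here, read from left to right, is a hetero-Diels-Alder reaction of a diene with a heterodienophile.

The methyl member and the bromo member share one partner, nitrosomethane, whose nitrogen N3 carries a methyl group and is double-bonded to O4. The other partner in each member is a diene with the carbon chain C8, C1, C7, C6, its double bonds standing at C1-C8 and C6-C7. In both members two bonds form, C6-N3 and C8-O4, and no bond breaks. C1-C8, C6-C7 and N3-O4 each drop to a single bond, while C7-C1 rises to a double bond. The one group that differs is the substituent on C1: a methyl group in the methyl member, a bromine atom in the bromo member. C1 itself forms no new bond; it stands next to C8, an atom that gains the bond to O4. Each product is a six-membered ring of C1, C7, C6, N3, O4 and C8, with its ring double bond at C7-C1 and the varied group on C1.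

Which barrier is the lower is said only for gaps over 1.0 kcal/mol; every barrier below is an electronic energy in the gas phase; both levels are asked on one set of geometries, optimised at B3LYP-D3(BJ)/def2-SVP; the zero of both barriers is the separated molecules.

At B3LYP-D3(BJ)/def2-SVP the barrier is 5.4 kcal/mol for the methyl member and 4.1 kcal/mol for the bromo member; between the two lies a gap of 1.3 kcal/mol, the bromo member being the lower.

The barriers at B3LYP-D3(BJ)/def2-TZVP are 9.3 kcal/mol for the methyl member and 8.1 kcal/mol for the bromo member, a gap of 1.2 kcal/mol with the bromo member as the lower.

Going from B3LYP-D3(BJ)/def2-SVP to B3LYP-D3(BJ)/def2-TZVP, the barrier of the methyl member moves by +3.9 kcal/mol, that of the bromo member by +4.0 kcal/mol; the gap between the two, counted as the bromo member's barrier less the methyl member's, changes from -1.3 kcal/mol to -1.2 kcal/mol, by 0.1 kcal/mol.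

Across 509 counted pairs of 516 reactions in this class, a barrier's move has a median size of 3.8 kcal/mol, a gap's move one of 0.3 kcal/mol, and eight of ten gaps move by no more than 0.9 kcal/mol; counted over the 357 pairs whose gap is called at B3LYP-D3(BJ)/def2-SVP: the same order at B3LYP-D3(BJ)/def2-TZVP in 334, the other order in 1, too close to call in 22; this pair is one of those counted.

Turning to a further pair of the class, the estimate of the gap at B3LYP-D3(BJ)/def2-TZVP is the gap at B3LYP-D3(BJ)/def2-SVP, to within 0.9 kcal/mol in eight cases of ten; a barrier by itself moves by 3.8 kcal/mol in the median, at least twice as far as a gap (0.3 kcal/mol); how true either level is lies outside these numbers.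

Here the gap moves by 0.1 kcal/mol and so lies within the 0.9 kcal/mol that eight of ten keep; the pair's order holds: the bromo member has the lower barrier at B3LYP-D3(BJ)/def2-SVP and at B3LYP-D3(BJ)/def2-TZVP.

How often such an estimate holds was counted on some computed cases of the class; for further cases it may hold less often.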